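Straight from the drawing, `O=[C:3]=[NH:9].C#[C:4][CH:2](C=C)[NH2:6]>>C#[C:4][C:3](=O)[NH2:9].[H]/[N:6]=[CH:2]/C=C`: the amine carbon C2 carries an ethynyl group through C4, a vinyl group, one hydrogen and the amino nitrogen N6. N6 has two hydrogens, and H6 is one of them. C4 is the inner carbon of the triple bond, and the terminal carbon beyond it has its own hydrogen. The other molecule is isocyanic acid. Its central carbon C3 has a double bond to oxygen and a double bond to N9, and N9 has one hydrogen. So one reactant is an amine with two unsaturated groups on its carbon, and the other is a cumulated chain of three heavy atoms with C3 in the middle.

Its class: steps of two public data sets, computed anew, in which bonds between the same elements form, break and change their order in the same pattern.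

Two bonds form and two break in this step. On the carbon side, C3-C4 forms and C4-C2 breaks, which takes the ethynyl group from C2 to C3. On the hydrogen side, H6-N6 breaks and N9-H6 forms, which takes H6 from the amino nitrogen to N9. Two further bonds change order as drawn: C2-N6 rises to a double bond and C3-N9 drops to a single bond. The vinyl group, the triple bond and the carbon-oxygen double bond at C3 are drawn unchanged on both sides. At the saddle point the reacting atoms form a ring of six atoms, running C3, C4, C2, N6, H6, N9 and back to C3.

Two molecules go in and two come out. One product is a primary amide: C3 now bears the ethynyl group, the oxygen and N9, and N9 bears two hydrogens. The other is an imine: C2 now bears the vinyl group and its hydrogen, doubly bonded to N6, and N6 bears one hydrogen.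

Both barriers are electronic energies in the gas phase, counted from the separated molecules, on geometries from B3LYP-D3(BJ)/def2-SVP. From B3LYP/def2-SVP to B3LYP-D3(BJ)/def2-SVP this step's barrier goes from 47.1 kcal/mol to 41.3 kcal/mol: by -5.8 kcal/mol. Over 88 steps of the class, computed alike, that change has a median of -7.2 kcal/mol; its middle eight tenths run from -8.4 kcal/mol to -5.7 kcal/mol: this step lies inside that span. Add the class's median to a barrier at B3LYP/def2-SVP: in eight of ten or more of these steps the sum lay within 1.5 kcal/mol of the barrier at B3LYP-D3(BJ)/def2-SVP; on a next step of the class allow for as much. On this step itself 47.1 kcal/mol with the median added gives 39.9 kcal/mol, 1.4 kcal/mol from the 41.3 kcal/mol at B3LYP-D3(BJ)/def2-SVP: within that allowance; with nothing added the two barriers lie 5.8 kcal/mol apart; this step is itself among the 88 steps counted.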